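You ask how high the barrier of this step is, and which number you should quote: `O=C1CC[N+:4](=[CH2:2])[N-:3]1.CC(=O)N[C:8](C)=[CH2:6]>>CC(=O)N[C@:8]1(C)[N:3]2C(=O)CC[N:4]2[CH2:2][CH2:6]1`.

Look first at what sits on the reacting atoms. On the left, C2 is a methylene carbon doubly bonded to N4, which carries the positive charge. N4 is bonded to N3, which carries the negative charge and stands next to the ring carbonyl. Both nitrogens belong to a five-membered ring. In the other partner, C6 is a terminal methylene carbon doubly bonded to C8, and C8 bears a methyl group and the nitrogen of an acetamido group. On the right, C2-C6 and N3-C8 are new bonds, C2-N4 and C6-C8 have each dropped to a single bond, and a new ring runs through N3, N4, C2, C6 and C8.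

The step drawn here, read from left to right, is a 1,3-dipolar cycloaddition of an azomethine imine to an alkene.

What height should a reader guess from these drawings? From the structures one would expect a fairly reactive dipole and a polarized alkene to combine readily. The forecaster thought that the quaternary centre forming at C8 would add to the barrier. It reasoned that two sigma bonds replacing one pi bond and the delocalized system of the dipole would make the reaction strongly downhill. It expected the lost conjugation of the alkene with the acetamido nitrogen and the new fused skeleton to temper that release.

Now for the numbers, which all belong to one saddle point and differ in the kind of energy.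

Here the level is ωB97M-V/def2-TZVP//B3LYP-D3(BJ)/def2-SVP in the gas phase, energies are told in electronic energy and a barrier is measured from the complex of the two partners, save where something else is named.

The exo saddle point has a barrier that comes to 15.8 kcal/mol above the complex of the two partners, in electronic energy at ωB97M-V/def2-TZVP//B3LYP-D3(BJ)/def2-SVP in the gas phase. Endo and exo go by the alkene's methyl group here, and not by its amide group.

The blind forecast of 14.0 kcal/mol for the barrier in electronic energy above the complex of the two partners at ωB97M-V/def2-TZVP//B3LYP-D3(BJ)/def2-SVP in the gas phase proved 1.8 kcal/mol too low, which counts as a hit.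

Take the kinds of energy in turn. With zero-point energy included, the step has a barrier that comes to 16.3 kcal/mol above the complex of the two partners, in electronic energy with zero-point energy at ωB97M-V/def2-TZVP//B3LYP-D3(BJ)/def2-SVP in the gas phase. The next kind gives a barrier that comes to 15.3 kcal/mol above the complex of the two partners, in enthalpy at ωB97M-V/def2-TZVP//B3LYP-D3(BJ)/def2-SVP in the gas phase. The harmonic treatment then shows a barrier that comes to 18.6 kcal/mol above the complex of the two partners, in free energy (harmonic, 1 atm) at ωB97M-V/def2-TZVP//B3LYP-D3(BJ)/def2-SVP in the gas phase.

The treatment of low modes after Grimme gives each vibration an entropy between that of a harmonic oscillator and that of a free rotor, the closer to the rotor the softer the vibration, and it leaves zero-point energy and enthalpy harmonic.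

With that treatment, the step shows a barrier that comes to 17.7 kcal/mol above the complex of the two partners, in free energy (low modes after Grimme, 1 atm) at ωB97M-V/def2-TZVP//B3LYP-D3(BJ)/def2-SVP in the gas phase.

The standard state comes last. For the harmonic treatment, the new state gives a barrier that comes to 18.6 kcal/mol above the complex of the two partners, in free energy (harmonic, 1 M) at ωB97M-V/def2-TZVP//B3LYP-D3(BJ)/def2-SVP in the gas phase. For the low modes, the same change gives a barrier that comes to 17.7 kcal/mol above the complex of the two partners, in free energy (low modes after Grimme, 1 M) at ωB97M-V/def2-TZVP//B3LYP-D3(BJ)/def2-SVP in the gas phase.

Where does the step lead? The path closes with a -25.1 kcal/mol reaction energy between the minima at the two ends of the path, in electronic energy at B3LYP-D3(BJ)/def2-SVP in the gas phase. It also closes with a -31.2 kcal/mol reaction energy between the minima at the two ends of the path, in electronic energy at ωB97M-V/def2-TZVP//B3LYP-D3(BJ)/def2-SVP in the gas phase.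

The blind forecast of -32.0 kcal/mol for the reaction energy in electronic energy between the minima at the two ends of the path at ωB97M-V/def2-TZVP//B3LYP-D3(BJ)/def2-SVP in the gas phase proved 0.8 kcal/mol too low, which counts as a hit.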